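`C1C[N+:2]([O-:3])=[CH:4]C1.CO[C:5](C)=[CH2:9]>>CO[C@@:5]1(C)[C@H:4]2CCC[N:2]2[O:3][CH2:9]1` and `C1C[N+:2]([O-:3])=[CH:4]C1.C[C:5](CO)=[CH2:9]>>C[C@@:5]1(CO)[C@@H:4]2CCC[N:2]2[O:3][CH2:9]1`.

The two reactions shown share their class: either one, taken from left to right as drawn, is a 1,3-dipolar cycloaddition of a nitrone to an alkene.

Same nitrone on the left in both, the methoxy member drawn first and the hydroxymethyl member second: a ring of five atoms, with N2 carrying O3 and double-bonded to C4, a positive formal charge on N2 and a negative one on O3. Its partner on the left is an alkene with a methylene end at C9 and a methyl group plus the varied group on C5. On the right of each stands one neutral bicyclic molecule, with a new ring of five atoms running through N2, O3, C9, C5 and C4. Two bonds form: C4-C5 and O3-C9. What is gone are the two double bonds: C4-N2 drops to a single bond, and C5-C9 drops to a single bond. The formal charges on N2 and O3 are gone as well. The one change from member to member is the group on C5. In the methoxy member its oxygen is bonded straight to C5. In the hydroxymethyl member a methylene carbon is bonded to C5, and that carbon carries the hydroxyl. On the left-hand side this group sits on an alkene carbon. On the right-hand side it sits on a ring carbon bonded to C4 and C9, an atom whose bonds change.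

Only the level changes; the reaction energies stay electronic and in the gas phase; reactants and products keep the structures optimised at B3LYP-D3(BJ)/def2-SVP, at whichever level their energy is computed; lower means more negative or less positive, and a lower member is named only where the two differ by more than 1.0 kcal/mol; right-hand side less left-hand side, taken between the separate, relaxed molecules of the two sides: that is either member's reaction energy.

The methoxy member's reaction energy at B3LYP/def2-SVP amounts to -11.8 kcal/mol, the hydroxymethyl member's to -16.2 kcal/mol: a difference of 4.4 kcal/mol, and the hydroxymethyl member lies lower.

At B3LYP-D3(BJ)/def2-SVP the methoxy member shows a reaction energy of -20.7 kcal/mol, the hydroxymethyl member one of -24.8 kcal/mol; the difference comes to 4.1 kcal/mol, and the lower value belongs to the hydroxymethyl member.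

The difference, the hydroxymethyl member's reaction energy less the methoxy member's, is what a formal exchange would cost or give: the hydroxymethyl member's reaction forwards together with the methoxy member's backwards.

The shifts from B3LYP/def2-SVP to B3LYP-D3(BJ)/def2-SVP are -8.9 kcal/mol (the methoxy member) and -8.6 kcal/mol (the hydroxymethyl member): the difference goes from -4.4 kcal/mol to -4.1 kcal/mol, a change of 0.3 kcal/mol.

From 654 reactions of this class 542 pairs were formed and counted: one reaction energy shifts by 7.2 kcal/mol and a pair's difference by 0.6 kcal/mol (median sizes); in eight pairs out of ten the difference changes by 1.2 kcal/mol at most; ranking is possible at B3LYP/def2-SVP for 382 pairs: at B3LYP-D3(BJ)/def2-SVP the ranking comes out the same in 344, opposite in 2, too close to call in 36; the pairs counted for the class include this pair.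

Given a further pair from this class, take the difference as it stands at B3LYP/def2-SVP and use that value at B3LYP-D3(BJ)/def2-SVP: eight pairs out of ten stay within 1.2 kcal/mol; the lower member stays the lower in 344 of 382 pairs that can be ranked; a difference changes by 0.6 kcal/mol in the median, a reaction energy on its own shifts by 7.2 kcal/mol: at least twice as much; whether either level is right in itself, these counts do not say.

Carried over unchanged, this pair's difference would be off by 0.3 kcal/mol, within the 1.2 kcal/mol allowed; the hydroxymethyl member stays the lower member, at B3LYP/def2-SVP and at B3LYP-D3(BJ)/def2-SVP.

How often such an estimate holds was counted on some computed cases of the class; for further cases it may hold less often.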